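Start with what is drawn and take nothing else on trust: `O/[N:9]=[CH:1]\O.C/[CH:5]=[CH:3]\N>>C[CH:5]1[CH:1](O)[N:9](O)[CH:3]1N`. On the one partner a hydroxyl group sits on C1 and another on N9, the two ends of the C1-N9 double bond. On the other partner a methyl group sits on C5 and an amino group on C3, the two ends of the C3-C5 double bond. The product as drawn has a ring of four atoms, running from C5 to C1, on to N9, on to C3 and back to C5. So C5-C1 forms and C3-N9 forms, while C3-C5 and C1-N9 each drop to a single bond.

What has to be known next? At the saddle point the reacting atoms form a ring of four atoms, and a drawing says nothing about its energy. How high does that saddle point lie, and how far does the number differ from one level to the next? A barrier is always a barrier at some level, so the level has to be named each time.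

The saddle point and the minima on both sides were optimised at B3LYP-D3(BJ)/def2-SVP in the gas phase. Every other level here is a single point on those geometries. Energies are given in electronic energy at B3LYP-D3(BJ)/def2-SVP in the gas phase, unless something else is named, and a barrier is counted from the separated molecules.

What does the dispersion term contribute at this saddle point? At B3LYP-D3(BJ)/def2-SVP, in electronic energy, the D3(BJ) dispersion term lowers the barrier, counted from the separated molecules, by 5.9 kcal/mol. And what does a move to M06-2X/def2-TZVP do? Set against B3LYP-D3(BJ)/def2-SVP, M06-2X/def2-TZVP//B3LYP-D3(BJ)/def2-SVP raises the barrier, counted from the separated molecules, by 3.0 kcal/mol, both in electronic energy in the gas phase.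

With the shifts in hand, one question remains: how high is the barrier itself at each level? The barrier in electronic energy above the separated molecules in the gas phase, always with the saddle point and the minima on both sides as optimised at B3LYP-D3(BJ)/def2-SVP, comes to 45.0 kcal/mol at B3LYP-D3(BJ)/def2-SVP, 50.9 kcal/mol at B3LYP/def2-SVP and 48.0 kcal/mol at M06-2X/def2-TZVP.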